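Here is the problem as it is set. We are given `C[CH2:3][CH:5](N)[C:6](=O)O>>C/[CH:3]=[CH:5]\N.O=[CH:6]O`, in which the reactant `CCC(N)C(=O)O` gives the two products `C/C=C\N` and `O=CO`. How high is the barrier, and what is the reaction energy? On the convention of the answer: what follows is electronic energy at B3LYP-D3/TZVP in the gas phase wherever nothing else is named, with each barrier counted from the reactant as the data set optimised it on its own. The saddle point and the energies, at B3LYP-D3/TZVP, come from the RGD1 data set, which assigned the saddle point to this reaction with a trained classifier and reports no path followed from it at a DFT level; ours, on the data set's geometries, are the bond orders and charges, at B3LYP-D3(BJ)/def2-SVP.

Let us read the drawing. In the reactant, C3 carries H3 and is bonded to C5. C5 carries the amino group and the carboxyl carbon C6. In the products, the former H3 sits on C6 in one molecule, and C3 and C5 share a double bond in the other. So C6-H3 forms, C3-H3 breaks, C5-C6 breaks, and C5-C3 rises to a double bond. The four reacting atoms C3, C5, C6 and H3 close a ring of four atoms at the transition state.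

What kind of saddle point is this, and how costly? The forecaster reasoned that a hydrogen handed from carbon to carbon inside so tight a ring would overlap poorly with both carbons at once. It reasoned that the barrier should therefore be high. The forecaster thought that the nitrogen lone pair would help the new double bond, and that the carboxyl carbon could take up a hydridic hydrogen reasonably well. It reasoned that the methyl group on C3 would add some help too, so that the barrier should come below that of an unsubstituted case. On geometry, the forecaster pictured a hydrogen in an intermediate position and a carbon-carbon bond greatly stretched. It reasoned that this bond would have to be largely broken before the hydrogen could reach C6.

Now we ask how high the climb is. The calculation gives a 91.4 kcal/mol barrier in electronic energy at B3LYP-D3/TZVP in the gas phase (above the reactant as the data set optimised it on its own). On the barrier: the blind forecast of 78.0 kcal/mol for the barrier in electronic energy at B3LYP-D3/TZVP in the gas phase (above the reactant as the data set optimised it on its own) lies 13.4 kcal/mol under the calculated value.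

Next we ask where the atoms of the ring stand. At the saddle point the calculation gives 1.20 Å for C6-H3 and 1.69 Å for C3-H3 and 1.69 Å for C5-C6 at the transition state. On the breaking bond to hydrogen: the forecast of 1.45 Å for C3-H3 is 0.24 Å shorter than the calculated value. On the breaking carbon-carbon bond: the forecast of 2.15 Å for C5-C6 is 0.46 Å longer than the calculated value.

Distances are one measure, and we want the electronic one beside them. A word on terms: by bond order is meant the Wiberg bond order in the IAO basis, by charge the IAO charge, at B3LYP-D3(BJ)/def2-SVP on the data set's geometries. On the hydrogen's two bonds, C6-H3 has made 74% of its change in bond order at the transition state, and C3-H3 has made 79% of its change in bond order. For the carbon-carbon bond, C5-C6 has made 28% of its change in bond order. The comparison we want on the board is that at the transition state, C5-C6 is less advanced than C3-H3, and likewise C6-H3 is further along than C5-C6 at the transition state. So the forecaster's guess that C5-C6 would be largely broken before the hydrogen reached C6 does not hold. The bond between the two backbone carbons appears as C5-C3 with a bond order of 1.10 at the transition state. For the ring as a whole the calculation gives a synchronicity of 0.73 at the transition state, and the saddle point is late.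

Is the hydrogen hydridic here? The charges give H3 with a charge of 0.08 e at the transition state and C6 with a charge of 0.38 e.

That leaves the energy balance of the two sides. The calculation gives a reaction energy of 27.7 kcal/mol in electronic energy at B3LYP-D3/TZVP in the gas phase (between the molecules of the two sides, each as the data set optimised it on its own). For the way back it gives a reverse barrier in electronic energy at B3LYP-D3/TZVP in the gas phase (above the separate products, each as the data set optimised it on its own) that comes to 63.7 kcal/mol.

The answer: a barrier of 91.4 kcal/mol in electronic energy at B3LYP-D3/TZVP in the gas phase (above the reactant as the data set optimised it on its own); a reaction energy of 27.7 kcal/mol in electronic energy at B3LYP-D3/TZVP in the gas phase (between the molecules of the two sides, each as the data set optimised it on its own).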